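Notes to self on this step. Start with the drawing: `Clc1ccc([N:2]=[N+:7]=[N-:9])cc1.CC(=O)N[C:3](C)=[CH2:8]>>CC(=O)N[C@@:3]1(C)[N:2](c2ccc(Cl)cc2)[N:7]=[N:9][CH2:8]1`. N2 carries the para-chlorophenyl ring, N9 is the terminal nitrogen of the azide, and N7 is the middle nitrogen. C3 carries a methyl group and the acetamido group, bonded through its nitrogen, while C8 is the bare methylene end of the double bond. N2-C3 and N9-C8 are the two bonds that form. C3-C8 drops to a single bond, and N2-N7 drops to a single bond. The product holds a five-membered ring of N2, N7, N9, C8 and C3.

As drawn, from left to right, this step is a 1,3-dipolar cycloaddition of an azide to an alkene.

The forecaster reasoned that the acetamido nitrogen pushes density onto C8 and that N9 of the azide takes it up. It thought the chlorine on the ring would make the azide a slightly better acceptor. The forecaster judged the acetamido group a weaker donor than a dialkylamino group since its lone pair is shared with the carbonyl. The forecaster reasoned that the methyl on C3 would add a cost once that carbon turned quaternary. The forecaster concluded that the barrier should lie below that of an unactivated alkene and above that of a full enamine. It expected the exchange of the carbon-carbon pi bond and the azide pi system for two sigma bonds to release energy, and it thought the quaternary centre and the lost conjugation between amide and alkene would temper that.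

Now the convention for these notes: unless the sentence names something else, read every energy as electronic energy at ωB97M-V/def2-TZVP on geometries from B3LYP-D3(BJ)/def2-SVP in the gas phase and every barrier as measured from the complex of the two partners.

How high is the saddle point? The calculation places it at a 25.8 kcal/mol barrier at ωB97M-V/def2-TZVP//B3LYP-D3(BJ)/def2-SVP in the gas phase, in electronic energy, above the complex of the two partners. The blind forecast of 16.0 kcal/mol for the barrier in electronic energy above the complex of the two partners at ωB97M-V/def2-TZVP//B3LYP-D3(BJ)/def2-SVP in the gas phase was 9.8 kcal/mol too low.

Now the ladder of energies. Zero-point energy is the vibrational energy that a structure keeps even in its lowest vibrational state. With that term included, the climb comes out as a 26.0 kcal/mol barrier at ωB97M-V/def2-TZVP//B3LYP-D3(BJ)/def2-SVP in the gas phase, in electronic energy with zero-point energy, above the complex of the two partners. Going from electronic energy to electronic energy with zero-point energy at B3LYP-D3(BJ)/def2-SVP in the gas phase moves the barrier, counted from the complex of the two partners, by 0.2 kcal/mol: the two values count as about the same.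

The next rung is a 25.0 kcal/mol barrier at ωB97M-V/def2-TZVP//B3LYP-D3(BJ)/def2-SVP in the gas phase, in enthalpy, above the complex of the two partners. Going from electronic energy to enthalpy at B3LYP-D3(BJ)/def2-SVP in the gas phase moves the barrier, counted from the complex of the two partners, by 0.8 kcal/mol: the two values count as about the same.

Free energy comes after that, starting from a 27.7 kcal/mol barrier at ωB97M-V/def2-TZVP//B3LYP-D3(BJ)/def2-SVP in the gas phase, in free energy (harmonic, 1 atm), above the complex of the two partners. Going from electronic energy to free energy (harmonic, 1 atm) at B3LYP-D3(BJ)/def2-SVP in the gas phase raises the barrier, counted from the complex of the two partners, by 1.9 kcal/mol.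

Changing the treatment of the low modes brings a 27.0 kcal/mol barrier at ωB97M-V/def2-TZVP//B3LYP-D3(BJ)/def2-SVP in the gas phase, in free energy (low modes after Grimme, 1 atm), above the complex of the two partners. Going from electronic energy to free energy (low modes after Grimme, 1 atm) at B3LYP-D3(BJ)/def2-SVP in the gas phase raises the barrier, counted from the complex of the two partners, by 1.2 kcal/mol.

Then the standard state. The harmonic treatment has a 27.7 kcal/mol barrier at ωB97M-V/def2-TZVP//B3LYP-D3(BJ)/def2-SVP in the gas phase, in free energy (harmonic, 1 M), above the complex of the two partners. The low-mode treatment has a 27.0 kcal/mol barrier at ωB97M-V/def2-TZVP//B3LYP-D3(BJ)/def2-SVP in the gas phase, in free energy (low modes after Grimme, 1 M), above the complex of the two partners.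

Where does the step lead? The path ends with a -20.5 kcal/mol reaction energy at ωB97M-V/def2-TZVP//B3LYP-D3(BJ)/def2-SVP in the gas phase, in electronic energy, between the minima at the two ends of the path. The blind forecast of -26.0 kcal/mol for the reaction energy in electronic energy between the minima at the two ends of the path at ωB97M-V/def2-TZVP//B3LYP-D3(BJ)/def2-SVP in the gas phase was 5.5 kcal/mol too low. The geometry calculation returns a -14.5 kcal/mol reaction energy at B3LYP-D3(BJ)/def2-SVP in the gas phase, in electronic energy, between the minima at the two ends of the path.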